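`[cH:2]1c([nH]/c(=N/[H])[c:3]([C:6]#N)[c:10]1-[c:8]1[c:9](ccc[cH:1]1)[OH:5])-c1c(cccc1)Br`

Three six-membered rings make up this molecule, and single bonds join them in a row: a central ring holding one nitrogen, a bromophenyl ring on one of its carbons, and a hydroxyphenyl ring on C10. Here is the drawing: `[cH:2]1c([nH]/c(=N/[H])[c:3]([C:6]#N)[c:10]1-[c:8]1[c:9](ccc[cH:1]1)[OH:5])-c1c(cccc1)Br`. You asked how the hydroxyphenyl ring gets around its bond to the central ring, and C10-C8 is the bond to watch. Both geometries and energies stem from a neural network potential, OrbMol v2. The imine group sits on the ring carbon between C3 and the ring nitrogen, and the bromophenyl ring sits on the ring carbon between C2 and that nitrogen. No bond forms or breaks: this is a biaryl-type turn through the plane. Of the four atoms beside the axis, C2 bears a hydrogen, C3 bears a cyano group, C1 bears a hydrogen and C9 bears a hydroxy group. Four labels help from here on: H1 sits on C1, H2 sits on C2, C6 is the carbon of the cyano group on C3, and O5 is the oxygen of the hydroxy group on C9. The drawing leaves several things open. How far do the rings turn from one another along the way? Which atoms meet as they pass? How near do those groups come? Does the axis itself give way? And what does the passage cost? Take the turn first. At the transition state the twist of one ring against the other comes to 0°; it is about 55° in the form it leaves and about 55° in the form it reaches. The dihedral angle C3-C10-C8-C9 measures 180° in the transition state. At the saddle point C3 faces C1 and C2 faces C9. Where C3 passes C1, C6···H1 closes to 2.07 Å in the transition state. At the saddle point, where C2 meets C9, H2···O5 is down to 1.94 Å. Now look at the axis. In the form it leaves C10-C8 is 1.48 Å, at the saddle point 1.50 Å, in the form it reaches 1.48 Å, and the angle C10-C8-C1 is 121° at all three points. The potential was fitted to ωB97M-V with def2-TZVPD. Now for the energies. Barriers start from the starting minimum, as gas-phase electronic energy. The passage costs a 9.5 kcal/mol barrier. The path started from one starting conformer. Start and end share one drawing, and the turn about C10-C8 is all that separates them. The end minus the start is 0.1 kcal/mol, too little to call one the lower. Only this passage was computed, not the one that brings C3 past C9.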